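`CC(C)/[CH:1]=[S+:4]/[O-:3].C[C:8](C1CC1)=[CH2:5]>>CC(C)[C@@H:1]1[S:4][O:3][C@:8](C)(C2CC2)[CH2:5]1`

`CC(C)/[CH:1]=[S+:4]/[O-:3].CCO[C:8](C)=[CH2:5]>>CCO[C@@:8]1(C)[O:3][S:4][C@@H:1](C(C)C)[CH2:5]1`

The pair shown is made of two reactions of a single class: from left to right as drawn, a 1,3-dipolar cycloaddition of a sulfine (a thiocarbonyl oxide) to an alkene each time.

One group separates the two drawings: on C8 the cyclopropyl member has a cyclopropyl ring, and the ethoxy member has an ethoxy group. On the left-hand side of each reaction stand two molecules. One is the same sulfine in both members, with an isopropyl group on C1, a double bond from C1 to S4, and O3 on S4; S4 is drawn with a positive charge and O3 with a negative one. The other is an alkene, with C5 as its methylene end and C8 as the carbon bearing a methyl group and the changed group. On the right-hand side of each stands one neutral molecule, a five-membered ring of C1, S4, O3, C8 and C5 in that order. Two bonds are new there: C1-C5 forms, and O3-C8 forms. C1-S4 drops to a single bond, and C5-C8 drops to a single bond. On the right-hand side the changed group is on C8 again, directly on an atom whose bonds change: C8 is the ring carbon between O3 and C5. The cyclopropyl member joins it to C8 through a ring carbon, the ethoxy member through the ethoxy oxygen.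

Two reaction energies within 1.0 kcal/mol of each other are too close to call; otherwise the more negative one is named as the lower; right-hand side less left-hand side, taken between the separate, relaxed molecules of the two sides: that is either member's reaction energy; reactants and products keep the structures optimised at B3LYP-D3(BJ)/def2-SVP, at whichever level their energy is computed; the reaction energies compared are electronic ones, for the gas phase.

For the reaction energy at B3LYP-D3(BJ)/def2-SVP the calculation returns -47.6 kcal/mol for the cyclopropyl member and -48.8 kcal/mol for the ethoxy member; the difference comes to 1.2 kcal/mol, and the lower value belongs to the ethoxy member.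

Taken at B3LYP-D3(BJ)/def2-TZVP, the reaction energy is -28.4 kcal/mol in the cyclopropyl member's case and -28.8 kcal/mol in the ethoxy member's: a difference of 0.4 kcal/mol, too close to call.

Subtracting the cyclopropyl member's reaction energy from the ethoxy member's gives the energy of a formal exchange: the ethoxy member's reaction forwards, the cyclopropyl member's backwards.

The cyclopropyl member's reaction energy shifts by +19.2 kcal/mol between B3LYP-D3(BJ)/def2-SVP and B3LYP-D3(BJ)/def2-TZVP; the ethoxy member's shifts by +20.0 kcal/mol; that takes the difference from -1.2 kcal/mol to -0.4 kcal/mol: a change of 0.8 kcal/mol.

In this class, where 480 pairs of 376 reactions are counted, the median shift of a reaction energy is 18.3 kcal/mol in size, the median change of a difference 0.6 kcal/mol; eight in ten differences change by 1.5 kcal/mol or less; ranking is possible at B3LYP-D3(BJ)/def2-SVP for 374 pairs: at B3LYP-D3(BJ)/def2-TZVP the ranking comes out the same in 329, opposite in 2, too close to call in 43; that count includes this pair.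

Looking ahead to the next pair of this class, estimate the difference at B3LYP-D3(BJ)/def2-TZVP by the one at B3LYP-D3(BJ)/def2-SVP; eight times out of ten the two lie within 1.5 kcal/mol; of the 374 ranked pairs the ranking survives in 329; for a single reaction energy the median shift is 18.3 kcal/mol, two times the difference's 0.6 kcal/mol or more; what is measured is the change of level, not the error of either level.

In this pair the difference changes by 0.8 kcal/mol, within the rule's 1.5 kcal/mol; the ethoxy member lies lower at B3LYP-D3(BJ)/def2-SVP, while at B3LYP-D3(BJ)/def2-TZVP no lower member can be named.

How often such an estimate holds was counted on some computed cases of the class; for further cases it may hold less often.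

On the same geometries the more reliable ωB97M-V/def2-TZVP gives reaction energies of -39.0 kcal/mol for the cyclopropyl member and -39.3 kcal/mol for the ethoxy member.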